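The forecaster saw the structures and the bonds that change. It saw no number of the calculation. I start from the same place. The step as drawn is `O=[C:4]=[C:1](F)F.CC(C)(C)[C:5]#[CH:8]>>CC(C)(C)[C:5]1=[CH:8][C:4](=O)[C:1]1(F)F`. The step drawn here, read from left to right, is a [2+2] cycloaddition of a ketene with an alkyne to a cyclobutenone. Partner A is `O=[C:4]=[C:1](F)F`, which bears C1 and C4, and partner B is `[CH:8]#[C:5]C(C)(C)C`, which bears C5 and C8.

I read the drawing first. C1 bears two fluorine atoms and is double-bonded to C4. C4 carries the oxygen. C5 carries the tert-butyl group and is triple-bonded to C8. C8 carries the one hydrogen. Two bonds must form: C1-C5 and C4-C8. C1-C4 drops to a single bond. C8-C5 drops to a double bond. The product ring holds four carbon atoms. That is what the drawing gives me.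

Now the reasoning of the forecaster, step by step. The forecaster reasoned that C4 would be the electrophilic site. It reasoned that the two fluorine atoms on C1 would make C4 even more electron-poor. The forecaster expected the tert-butyl group to stabilize positive charge at C5. It inferred that C8 would attack C4 and that C1-C5 would close later. The forecaster pictured a crossed approach of the alkyne to the ketene. One new bond should therefore be short at the transition state and the other long. C4-C8 would be the short one, and C1-C5 would stay long.

Then the height. The forecaster argued that alkynes would be poorer partners than alkenes here. It assumed a less polarizable pi system in the alkyne. It expected the free energy barrier to include the cost of bringing two molecules together. The forecaster judged that the fluorine atoms would offset some of this but not all. It guessed a value for the barrier from that balance.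

Last, the character of the transition state. The forecaster concluded that the transition state would be early. It reasoned that the second bond would be barely started and that the fragments would stay close to their own geometries.

I leave the forecast there and turn to the calculation. I settle the energies first. Barriers are counted from the separated molecules; unless something else is named they are given in free energy (harmonic, 1 M), in the gas phase, at ωB97M-V/def2-TZVP//B3LYP-D3(BJ)/def2-SVP. The whole step carries a -60.1 kcal/mol reaction energy in free energy (harmonic, 1 M) between the separate, relaxed molecules of the two sides at ωB97M-V/def2-TZVP//B3LYP-D3(BJ)/def2-SVP in the gas phase. How high is the pass between the two ends? The calculation finds a barrier of 14.2 kcal/mol in free energy (harmonic, 1 M) above the separated molecules at ωB97M-V/def2-TZVP//B3LYP-D3(BJ)/def2-SVP in the gas phase. The blind forecast of 27.0 kcal/mol for the barrier in free energy (harmonic, 1 M) above the separated molecules at ωB97M-V/def2-TZVP//B3LYP-D3(BJ)/def2-SVP in the gas phase lies 12.8 kcal/mol over the calculated value.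

Next, the distances. I need a yardstick for the two new bonds. I take C1-C5 measuring 1.53 Å at the product end of the path and C4-C8 measuring 1.49 Å. Now the top of the pass, one bond at a time. The optimised structure has C4-C8 measuring 1.96 Å at the transition state. The forecast of 1.95 Å for C4-C8 is 0.01 Å shorter than the calculated value and counts as a hit. The other new bond is next. The same structure has C1-C5 measuring 2.82 Å. For this contact, the forecast of 2.70 Å for C1-C5 is 0.12 Å shorter than the calculated value and counts as a hit.

Distances tell me where the atoms sit. I want the electrons too. The bond orders are of Wiberg's kind, in the IAO basis and the charges are IAO charges, at B3LYP-D3(BJ)/def2-SVP. I begin with the frontier orbitals. Partner A offers the LUMO of partner A at -2.8 eV at B3LYP-D3(BJ)/def2-SVP, and partner B offers the HOMO of partner B at -7.3 eV at B3LYP-D3(BJ)/def2-SVP. The gap from the HOMO of partner B to the LUMO of partner A at B3LYP-D3(BJ)/def2-SVP, 4.5 eV, is smaller than the gap from the HOMO of partner A to the LUMO of partner B at B3LYP-D3(BJ)/def2-SVP, 7.9 eV. At the top of the pass, partner A has taken up 0.24 e of charge at the transition state.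

What shape has the path? The path runs in two stages through a single transition state, with no minimum between them. How far has each bond come? The new bonds carry a bond order of 0.35 for C4-C8 at the transition state and a bond order of 0.07 for C1-C5. The two old bonds carry a bond order of 1.48 for C1-C4 and a bond order of 2.48 for C8-C5. C4-C8 has made 33% of its change in bond order, and C1-C5 has made 8% of its change in bond order. At the transition state, C4-C8 is further along than C1-C5. On average the two forming bonds stand at 20% of their change in bond order at the transition state. As for the character of this saddle point, the blind forecast that the transition state would be early holds: this is an early transition state.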